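Exam question: in which two ways can `N#CC#[N+][O-]` add across the double bond of `C=C(Cl)C(=O)OC`, and how do the two paths compare at their transition states?

Start with the drawn structures. In `N#C[C:5]#[N+:9][O-:1]`, C5 carries the cyano group and is triple-bonded to N9; N9 holds the positive formal charge and is joined to O1, which holds the negative one. The two atoms of this molecule that take new bonds are C5 and O1. In `COC(=O)[C:6](Cl)=[CH2:3]`, C6 carries a chlorine atom and the methyl ester group, and C3 is a methylene end of the double bond.

Each of C5 and O1 can pair with either of these two carbons, and that gives the fork. On the substituted carbon at carbon path, C5-C6 forms and O1-C3 forms: `N#C[C:5]#[N+:9][O-:1].COC(=O)[C:6](Cl)=[CH2:3]>>COC(=O)[C@@:6]1(Cl)[C:5](C#N)=[N:9][O:1][CH2:3]1`. The product is `COC(=O)[C@:6]1(Cl)[CH2:3][O:1][N:9]=[C:5]1C#N`, where the carbon with chlorine and ester is bonded to the carbon with the cyano group. On the substituted carbon at oxygen path, C5-C3 forms and O1-C6 forms: `N#C[C:5]#[N+:9][O-:1].COC(=O)[C:6](Cl)=[CH2:3]>>COC(=O)[C@:6]1(Cl)[O:1][N:9]=[C:5](C#N)[CH2:3]1`. The product is `COC(=O)[C@@:6]1(Cl)[CH2:3][C:5](C#N)=[N:9][O:1]1`, where the carbon with chlorine and ester is bonded to oxygen, and a methylene group stands between it and the carbon with the cyano group. Each path makes two new bonds. On each, C3-C6 drops to a single bond and C5-N9 drops to a double bond. Each product holds a five-membered ring.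

Several questions are open. How far have the new bonds come at each transition state? How high is each barrier? Which of the two new bonds has come further on each path?

Throughout, by bond order is meant the Wiberg bond order in the IAO basis, by charge the IAO charge, at B3LYP-D3(BJ)/def2-SVP. In the calculation each path has a transition state in which the ester carbonyl group is s-cis to the C3-C6 double bond and the reacting atoms form a ring of five atoms. Take the pair C5-C6 and O1-C3: the two forming bonds have made 30% of their change in bond order on average at the transition state of the substituted carbon at carbon path. Now the pair C5-C3 and O1-C6: the two forming bonds have made 24% of their change in bond order on average at the transition state of the substituted carbon at oxygen path. Where does that place the two saddle points on their paths? The transition state is early in both paths.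

Now the energy. What follows is electronic energy at ωB97M-V/def2-TZVP on geometries from B3LYP-D3(BJ)/def2-SVP in the gas phase wherever nothing else is named, with each barrier counted from the separated molecules. How high are the two barriers? From the substituted carbon at oxygen path to the substituted carbon at carbon path the barrier in electronic energy above the separated molecules at ωB97M-V/def2-TZVP//B3LYP-D3(BJ)/def2-SVP in the gas phase goes up by 2.6 kcal/mol, from 11.7 kcal/mol to 14.3 kcal/mol. The substituted carbon at oxygen path is favoured over the substituted carbon at carbon path, of the paths computed.

What distinguishes the two transition states? One question is how evenly the two new bonds advance. The synchronicity at the transition state of the substituted carbon at carbon path, 0.96, is larger than that at the transition state of the substituted carbon at oxygen path, 0.66. Which new bond has come further on each path? At the transition state of the substituted carbon at carbon path, O1-C3 and C5-C6 are about equally far along. At the transition state of the substituted carbon at oxygen path, C5-C3 is further along than O1-C6.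

Charge comes next. At the atoms of `N#C[C:5]#[N+:9][O-:1]` that take new bonds, the two paths are about the same in the charge on C5 and the charge on O1, all at the transition state. The atoms to compare are then C3 and C6, the two carbons of the former double bond. The substituted carbon at oxygen path shows -0.27 e on C3 at the transition state of the substituted carbon at oxygen path and -0.04 e on C6. The substituted carbon at carbon path shows -0.07 e on C6 at the transition state of the substituted carbon at carbon path and -0.21 e on C3.

Then the two products, which differ in what the carbon with chlorine and ester is bonded to. The reaction energy in electronic energy between the separate, relaxed molecules of the two sides at ωB97M-V/def2-TZVP//B3LYP-D3(BJ)/def2-SVP in the gas phase on the substituted carbon at oxygen path, -50.7 kcal/mol, is lower than that on the substituted carbon at carbon path, -46.7 kcal/mol. One last comparison of the barriers remains. The barrier in electronic energy above the separated molecules at B3LYP-D3(BJ)/def2-SVP in the gas phase on the substituted carbon at carbon path, 10.7 kcal/mol, is higher than that on the substituted carbon at oxygen path, 7.8 kcal/mol.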